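`C[CH:6]=[C:8]=O.FC[CH:7]=[O:9]`

Which bonds among C6, C7, C8 and O9 have to be made and broken in `C[CH:6]=[C:8]=O.FC[CH:7]=[O:9]>>C[C@H:6]1[C:8](=O)[O:9][C@H:7]1CF`?

As drawn, from left to right, this step is a [2+2] cycloaddition of a ketene with a carbonyl compound to a beta-lactone.

Two bonds form: C6-C7 and C8-O9. No sigma bond between these atoms breaks. What is lost is the second bond of two double bonds: C6-C8, double in the ketene, drops to a single bond, and C7-O9, double in the aldehyde, drops to a single bond.

Which molecules carry these atoms? The ketene `C[CH:6]=[C:8]=O` is methylketene, and C6 and C8 are its reacting carbons. The carbonyl compound `[O:9]=[CH:7]CF` is fluoroacetaldehyde, with C7 as its carbonyl carbon and O9 as its carbonyl oxygen.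

What stands on the right? The product `C[C@H:6]1[C:8](=O)[O:9][C@H:7]1CF` is one molecule with a four-membered ring. Its ring runs C6, C7, O9, C8 and back to C6.

What sits at the reacting atoms? The methyl group stands on C6 and the fluoromethyl group on C7. Each of these two carbons also bears a hydrogen and is drawn as a stereocentre in the product.

Both reaction energies are differences between the separate, relaxed molecules of the two sides, product side less reactant side; geometries, harmonic frequencies and energies are all computed at B3LYP-D3(BJ)/def2-SVP in the gas phase; in this class two molecules become one. In electronic energy the reaction energy is -36.2 kcal/mol, with zero-point energy -30.6 kcal/mol: this step's correction comes to +5.6 kcal/mol. Zero-point energy is what vibrations hold even at absolute zero; where two molecules join, part of their translation and rotation turns into new vibrations, which add to the product side's zero-point energy. Across all classes, over 22,029 computed steps in which two molecules become one (none larger than 28 non-hydrogen atoms), the median of the corrections is +4.5 kcal/mol and four in five fall between +3.4 kcal/mol and +5.6 kcal/mol; for a step whose class is not counted, that gives: electronic reaction energy plus 4.5 kcal/mol, margin 1.1 kcal/mol. That margin comes from the classes counted, most of them cycloadditions, and holds less often outside them. Narrowed to this class (383 counted steps) the median correction is +4.8 kcal/mol and four in five fall between +4.2 kcal/mol and +5.2 kcal/mol; this step lies over that range. The reaction energy with zero-point energy of a further step of this class is estimated by its electronic reaction energy plus 4.8 kcal/mol, the margin being 0.6 kcal/mol (how far that range reaches from its median); neither margin says how accurate a reaction energy is at this level: each measures the spread of the correction. Here the rule by the count of molecules yields -31.7 kcal/mol and the calculation -30.6 kcal/mol: a gap of 1.1 kcal/mol, inside that rule's margin of 1.1 kcal/mol. The class's rule yields -36.2 kcal/mol plus 4.8 kcal/mol, that is -31.4 kcal/mol, and leaves 0.8 kcal/mol to the computed -30.6 kcal/mol: outside the class's margin of 0.6 kcal/mol; of the two the class's rule lands nearer.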